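Which atoms make up the ring in which the bonds change? The reaction as drawn is `N#CC[N:4]=[N+:9]=[N-:6].C[Se][CH:7]=[CH2:3]>>C[Se][C@@H:7]1[N:6]=[N:9][N:4](CC#N)[CH2:3]1`. At the saddle point the reacting atoms form a ring of five: N4, N9 and N6 from the azide, then C7 and C3 from the alkene. The ring runs from N4 through N9 and N6 to C7, on to C3 and back to N4.

What does each partner bring to that ring? The azide `N#CC[N:4]=[N+:9]=[N-:6]` is a chain of three nitrogens. N4 carries the cyanomethyl group, N9 stands in the middle with a formal positive charge, and N6 is the end atom with a formal negative charge. The alkene `[CH2:3]=[CH:7][Se]C` has two carbons joined by a double bond. C7 carries the selenium atom with its methyl group, and C3 is the methylene end.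

Which new bonds close the ring? Two bonds form in the same step. In N4-C3, the nitrogen bearing the cyanomethyl group joins the methylene end. In N6-C7, the end nitrogen joins the carbon that bears selenium.

What becomes of the multiple bonds? N4-N9 drops to a single bond, and C3-C7 drops to a single bond. N9-N6 is drawn as a double bond on both sides of the arrow. The formal charges on N9 and N6 are gone from the drawn product.

What does the product look like? It is `C[Se][C@H:7]1[CH2:3][N:4](CC#N)[N:9]=[N:6]1`. C7 now carries selenium, hydrogen, N6 and C3, four different neighbours, and is a stereocentre. C3 is a methylene group between N4 and C7. The cyano group and the methyl group on selenium take no part in the change.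

How high is the barrier to this step?

No structure was relaxed in a solvent: each number there rests on single points at the gas-phase geometries and is set against the gas phase; energies are electronic, at B3LYP-D3(BJ)/def2-SVP, the barrier counted from the complex of the two partners; 0.5 kcal/mol or less counts as about the same. The calculation gives this step a barrier of 18.2 kcal/mol in the gas phase. For acetonitrile, the conductor-like model raises the barrier by 0.5 kcal/mol; SMD lowers it by 0.1 kcal/mol: both count as about the same as in the gas phase. For toluene, the conductor-like model raises the barrier by 0.3 kcal/mol; SMD lowers it by 0.4 kcal/mol: both count as about the same as in the gas phase. Acetonitrile and toluene leave the barrier 0.2 kcal/mol apart, which counts as about the same, both in the conductor-like model.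

Charges are IAO charges. The labelled atoms are the azide nitrogens N4, N9 and N6 and the alkene carbons C3 and C7; at them N4-C3 and N6-C7 form, while N4-N9 and C3-C7 each drop to a single bond. At the transition state the labelled atoms bear 0.29 e less charge, signs aside, than at the reactant end of the path. Of every 100 of the 7,221 steps computed alike whose labelled atoms bear over 0.10 e less charge, signs aside, at the transition state, acetonitrile in the conductor-like model lowers the barrier in 31, leaves it about the same in 37 and raises it in 32: this step is one of the 37 with about the same barrier; in SMD acetonitrile leaves this step's barrier about the same.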